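`C1CC12[CH:9]=[CH:4][CH:6]=[CH:3]2.C1CC1[CH:1]=[S:7]>>C1CC1[C@H:1]1[C@H:9]2C3(CC3)[C@H:3]([CH:6]=[CH:4]2)[S:7]1`

`C1CC12[CH:9]=[CH:4][CH:6]=[CH:3]2.c1ccc([CH:1]=[S:7])cc1>>c1ccc([C@H:1]2[C@H:9]3C4(CC4)[C@H:3]([CH:6]=[CH:4]3)[S:7]2)cc1`

The two reactions drawn here belong to one class: read from left to right, each is a hetero-Diels-Alder reaction of a diene with a thiocarbonyl compound.

The diene is the same in the cyclopropyl member and the phenyl member: a cyclopentadiene whose ring carbon between C9 and C3 is a spiro centre, shared with a cyclopropane ring. Its two double bonds are C9-C4 and C6-C3, joined through the single bond C4-C6, and C9 and C3 are the ends of the diene. The partner in each reaction is a thioaldehyde, with the carbon-sulfur double bond C1-S7 and one hydrogen on C1. The bond changes are shared as well. Two new bonds form, C9-C1 and C3-S7, and no single bond breaks. C1-S7 drops to a single bond, as do C9-C4 and C6-C3, and C4-C6 rises to a double bond. The one group changed is the substituent on C1: a cyclopropyl ring in the cyclopropyl member, a phenyl ring in the phenyl member. It sits directly on a reacting atom, C1, which takes the new bond to C9 and keeps its bond to S7. The products are bridged bicycles. A six-membered ring of C9, C4, C6, C3, S7 and C1 carries the spiro carbon as a one-atom bridge between C9 and C3, with the cyclopropane still on that bridge and the alkene at C4-C6.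

No lower barrier is named where the two lie within 1.0 kcal/mol; the numbers compared are electronic energies at B3LYP-D3(BJ)/def2-SVP; the zero of both barriers is the separated molecules; the energies in both media rest on the geometries optimised in the gas phase.

In the gas phase the barrier is 5.0 kcal/mol for the cyclopropyl member and 2.9 kcal/mol for the phenyl member; the gap is 2.1 kcal/mol, and the lower barrier is the phenyl member's.

The cyclopropyl member comes to a barrier of 5.8 kcal/mol in a conductor-like polarizable continuum model of acetonitrile, the phenyl member to one of 3.7 kcal/mol: the two lie 2.1 kcal/mol apart, and the phenyl member has the lower barrier.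

The cyclopropyl member's barrier moves by +0.8 kcal/mol from the gas phase to the conductor-like model of acetonitrile, the phenyl member's by +0.8 kcal/mol: taken as the phenyl member's barrier less the cyclopropyl member's, the gap is -2.1 kcal/mol before the change and after, the same to the tenth.

Taking the counted pairs of the class together, 80 pairs of 107 reactions, a barrier's move has a median size of 0.8 kcal/mol, a gap's move one of 0.4 kcal/mol, and eight of ten gaps move by no more than 0.7 kcal/mol; of the 57 pairs whose gap is called in the gas phase, the order in the conductor-like model of acetonitrile is the same in 55, the reverse in none and too close to call in 2; this pair is one of those counted.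

With a further pair of the class in view, the gap in the gas phase carries over to the conductor-like model of acetonitrile as it is, within 0.7 kcal/mol in eight cases of ten; against a gap's 0.4 kcal/mol, a barrier's own median move is 0.8 kcal/mol: twice as much or more; these numbers leave aside how near the continuum model comes to the truth.

This pair's gap moves by 0.0 kcal/mol, within the allowance of 0.7 kcal/mol; the order of the two holds, with the phenyl member the lower in the gas phase as in the conductor-like model of acetonitrile.

How often such an estimate holds was counted on some computed cases of the class; for further cases it may hold less often.

Each member's transition state is the exo one; the endo paths are not compared here.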